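`FC(F)(F)/[CH:8]=[CH:9]/[CH:6]=[CH2:2].O=C/[CH:5]=[CH:3]/Cl`

At the saddle point the reacting atoms C2, C6, C9, C8, C5 and C3 form a ring of six atoms, in the endo arrangement and with the diene s-cis. The diene is `FC(F)(F)/[CH:8]=[CH:9]/[CH:6]=[CH2:2]`, a butadiene chain running from the methylene end C2 through C6 and C9 to C8, which bears the trifluoromethyl group. Its partner is `O=C/[CH:5]=[CH:3]/Cl`, in which C5 carries the aldehyde group and C3 carries chlorine. The product `O=C[C@@H:5]1[C@H:8](C(F)(F)F)[CH:9]=[CH:6][CH2:2][C@H:3]1Cl` is a cyclohexene. Two bonds form: C2-C3 is a new bond, and C8-C5 is a new bond. C2-C6 drops to a single bond, C9-C8 drops to a single bond, and C3-C5 drops to a single bond, while C6-C9 rises to a double bond. The trifluoromethyl, aldehyde and chlorine substituents end up on three neighbouring ring carbons, C8, C5 and C3.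

The saddle point and the minima on both sides were optimised at B3LYP-D3(BJ)/def2-SVP; each of the other levels enters as a single point on those geometries. How high is the barrier of this step, and by how much does the number differ when the level is changed? A convention is needed for what comes next: the level is B3LYP-D3(BJ)/def2-SVP in the gas phase and the energies are given in electronic energy, unless something else is named; a barrier is counted from the separated molecules.

The shifts come before the barriers themselves. For the level taken up at the start of the series, going from B3LYP-D3(BJ)/def2-SVP to M06-2X/6-311+G(d,p)//B3LYP-D3(BJ)/def2-SVP, in electronic energy in the gas phase, raises the barrier, counted from the separated molecules, by 4.3 kcal/mol. Next, going from B3LYP-D3(BJ)/def2-SVP to PBE0-D3(BJ)/def2-TZVP//B3LYP-D3(BJ)/def2-SVP, in electronic energy in the gas phase, raises the barrier, counted from the separated molecules, by 3.3 kcal/mol. Finally, going from B3LYP-D3(BJ)/def2-SVP to ωB97X-D/def2-TZVP//B3LYP-D3(BJ)/def2-SVP, in electronic energy in the gas phase, raises the barrier, counted from the separated molecules, by 9.9 kcal/mol.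

What, then, are the barriers, level by level? In the same order of levels, the barrier in electronic energy above the separated molecules in the gas phase, always with the saddle point and the minima on both sides as optimised at B3LYP-D3(BJ)/def2-SVP, comes to 10.0 kcal/mol at B3LYP-D3(BJ)/def2-SVP, 14.4 kcal/mol at M06-2X/6-311+G(d,p), 13.4 kcal/mol at PBE0-D3(BJ)/def2-TZVP and 20.0 kcal/mol at ωB97X-D/def2-TZVP.

What is the energy of the cyclohexene relative to the two separate reactants? The geometry's own level yields a reaction energy in electronic energy between the separate, relaxed molecules of the two sides at B3LYP-D3(BJ)/def2-SVP in the gas phase that comes to -45.7 kcal/mol. The single points on the optimised minima then give a reaction energy in electronic energy between the separate, relaxed molecules of the two sides at M06-2X/6-311+G(d,p)//B3LYP-D3(BJ)/def2-SVP in the gas phase that comes to -47.7 kcal/mol. After that comes a reaction energy in electronic energy between the separate, relaxed molecules of the two sides at PBE0-D3(BJ)/def2-TZVP//B3LYP-D3(BJ)/def2-SVP in the gas phase that comes to -46.0 kcal/mol. The series closes with a reaction energy in electronic energy between the separate, relaxed molecules of the two sides at ωB97X-D/def2-TZVP//B3LYP-D3(BJ)/def2-SVP in the gas phase that comes to -43.0 kcal/mol.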